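What stands at the reacting atoms of `COC[C:6](/[CH:1]=[N:2]/C)=[CH:9]/[O:4][SiH:7](C)C>>COC/[C:6](=[CH:1]/[N:2](C)[SiH:7](C)C)[CH:9]=[O:4]`? On the left, O4 carries a dimethylsilyl group and is bound to C9, which is double-bonded to C6. C6 bears a methoxymethyl group and is joined to C1, and C1 is double-bonded to N2, which carries a methyl group. On the right, the silicon stands on N2, and O4 is the oxygen of an aldehyde group on C9. So N2-Si7 forms and O4-Si7 breaks, while C1-C6 and C9-O4 each rise to a double bond, and N2-C1 and C6-C9 each drop to a single bond. The step drawn here, read from left to right, is a 1,5-shift of a silyl group from oxygen to nitrogen.

What would such an exchange cost? The forecaster reasoned that the silicon-oxygen bond is the stronger of the two silicon bonds. The new carbon-oxygen double bond should outweigh the lost carbon-nitrogen double bond, and the two effects should partly cancel. Conjugation through the product should add some stabilization. The forecaster concluded that the silicon-oxygen loss would dominate, so the step should be uphill. For the climb, the forecaster argued that the silicon-oxygen bond must weaken before the silicon-nitrogen bond is well formed. It thought that bringing N2 near Si7 would add some distortion.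

How high is the saddle point, then? The level is ωB97M-V/def2-TZVP//B3LYP-D3(BJ)/def2-SVP in the gas phase and the energies are given in electronic energy, unless something else is named; a barrier is counted from the reactant at its lowest located minimum. The calculation gives a barrier in electronic energy above the reactant at its lowest located minimum at ωB97M-V/def2-TZVP//B3LYP-D3(BJ)/def2-SVP in the gas phase that comes to 4.1 kcal/mol. The blind forecast of 26.0 kcal/mol for the barrier in electronic energy above the reactant at its lowest located minimum at ωB97M-V/def2-TZVP//B3LYP-D3(BJ)/def2-SVP in the gas phase lies 21.9 kcal/mol over the calculated value.

But is that bare figure the one to quote? Including zero-point energy brings a barrier in electronic energy with zero-point energy above the reactant at its lowest located minimum at ωB97M-V/def2-TZVP//B3LYP-D3(BJ)/def2-SVP in the gas phase that comes to 4.7 kcal/mol. The next quantity of activation is the heat taken up at constant pressure in passing from the reactant to the saddle point, which adds the thermal energy of motion and the pressure-volume term. For this quantity the step has a barrier in enthalpy above the reactant at its lowest located minimum at ωB97M-V/def2-TZVP//B3LYP-D3(BJ)/def2-SVP in the gas phase that comes to 3.8 kcal/mol. Going from electronic energy to enthalpy at B3LYP-D3(BJ)/def2-SVP in the gas phase moves the barrier, counted from the reactant at its lowest located minimum, by 0.3 kcal/mol, which counts as about the same.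

What does free energy say? The harmonic treatment brings a barrier in free energy (harmonic, 1 atm) above the reactant at its lowest located minimum at ωB97M-V/def2-TZVP//B3LYP-D3(BJ)/def2-SVP in the gas phase that comes to 6.9 kcal/mol. Going from electronic energy to free energy (harmonic, 1 atm) at B3LYP-D3(BJ)/def2-SVP in the gas phase raises the barrier, counted from the reactant at its lowest located minimum, by 2.8 kcal/mol. And the low modes? Their treatment brings a barrier in free energy (low modes after Grimme, 1 atm) above the reactant at its lowest located minimum at ωB97M-V/def2-TZVP//B3LYP-D3(BJ)/def2-SVP in the gas phase that comes to 6.0 kcal/mol. The standard state is the last thing to ask about, and here the step has a barrier in free energy (harmonic, 1 M) above the reactant at its lowest located minimum at ωB97M-V/def2-TZVP//B3LYP-D3(BJ)/def2-SVP in the gas phase that comes to 6.9 kcal/mol and a barrier in free energy (low modes after Grimme, 1 M) above the reactant at its lowest located minimum at ωB97M-V/def2-TZVP//B3LYP-D3(BJ)/def2-SVP in the gas phase that comes to 6.0 kcal/mol.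

Where does the step lead? It has a reaction energy in electronic energy between the minima at the two ends of the path at ωB97M-V/def2-TZVP//B3LYP-D3(BJ)/def2-SVP in the gas phase that comes to 1.0 kcal/mol. It also shows a reaction energy in electronic energy between the separate, relaxed molecules of the two sides at ωB97M-V/def2-TZVP//B3LYP-D3(BJ)/def2-SVP in the gas phase that comes to 1.0 kcal/mol. The step further shows a reaction energy in electronic energy between the minima at the two ends of the path at B3LYP-D3(BJ)/def2-SVP in the gas phase that comes to -0.6 kcal/mol. The blind forecast of 5.0 kcal/mol for the reaction energy in electronic energy between the separate, relaxed molecules of the two sides at ωB97M-V/def2-TZVP//B3LYP-D3(BJ)/def2-SVP in the gas phase lies 4.0 kcal/mol over the calculated value.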